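Start with what you can see in the drawing: `C/[N:2]=[C:8](\C)[O:9][C:5](=O)c1ccccc1Cl>>C[N:2]([C:8](C)=[O:9])[C:5](=O)c1ccccc1Cl`. What sits on the reacting atoms? N2 carries a methyl group and a double bond to C8. C8 carries a second methyl group and O9. O9 links C8 to C5, and C5 is the carbonyl carbon of a benzoyl group whose ring has a chlorine right next to the point of attachment. Which bonds must change? N2-C5 forms and O9-C5 breaks, C8-O9 rises to a double bond, and C8-N2 drops to a single bond. So the benzoyl group moves from O9 to N2 within one molecule. As drawn, from left to right, this step is a Mumm rearrangement.

How hard should that be for a forecaster looking at the structures alone? The forecaster pictured N2, C8, O9 and C5 in one cycle at the transition state. It reasoned that this cycle would be costly to reach. It expected a poor angle of attack at C5 for a carbonyl. The forecaster argued that nitrogen would have to give up part of its conjugation with C8 in pivoting. The forecaster thought the chlorine would help somewhat by making C5 more electrophilic. It expected the ring to twist out of conjugation with the carbonyl, which would ease attack at C5. The methyl on N2 should add a small push to the nucleophilicity of nitrogen. The forecaster concluded that the costs would outweigh this help.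

And the energy of the whole step? The forecaster reasoned that one acyl group on oxygen would be traded for two acyl groups on nitrogen. It argued that the new carbonyl on C8 would be a stable amide unit. It expected the starting imine to be comparatively high in energy. It expected the step to run downhill. It thought the two acyl groups and the methyl around one nitrogen would limit that gain.

Now to the calculation: what follows is electronic energy at ωB97M-V/def2-TZVP on geometries from B3LYP-D3(BJ)/def2-SVP in the gas phase wherever nothing else is named, with each barrier counted from the reactant at its lowest located minimum. How high is the climb? The calculation gives a barrier in electronic energy above the reactant at its lowest located minimum at ωB97M-V/def2-TZVP//B3LYP-D3(BJ)/def2-SVP in the gas phase that comes to 18.3 kcal/mol. The blind forecast of 27.0 kcal/mol for the barrier in electronic energy above the reactant at its lowest located minimum at ωB97M-V/def2-TZVP//B3LYP-D3(BJ)/def2-SVP in the gas phase lies 8.7 kcal/mol over the calculated value.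

What happens if you keep the geometries and change the level? Keeping the structures of the saddle point and of the minima on both sides as B3LYP-D3(BJ)/def2-SVP gave them, the barrier in electronic energy above the reactant at its lowest located minimum in the gas phase is 17.3 kcal/mol at B3LYP-D3(BJ)/def2-SVP, 19.6 kcal/mol at B3LYP/6-31G(d), 21.7 kcal/mol at M06-2X/6-31G(d), 17.7 kcal/mol at ωB97X-D/6-311+G(d,p) and 18.3 kcal/mol at ωB97M-V/def2-TZVP. Now look at the shifts one at a time. Set against B3LYP-D3(BJ)/def2-SVP, B3LYP/6-31G(d)//B3LYP-D3(BJ)/def2-SVP raises the barrier, counted from the reactant at its lowest located minimum, by 2.3 kcal/mol, both in electronic energy in the gas phase. In the same way, set against B3LYP-D3(BJ)/def2-SVP, M06-2X/6-31G(d)//B3LYP-D3(BJ)/def2-SVP raises the barrier, counted from the reactant at its lowest located minimum, by 4.5 kcal/mol, both in electronic energy in the gas phase. Finally, set against B3LYP-D3(BJ)/def2-SVP, ωB97X-D/6-311+G(d,p)//B3LYP-D3(BJ)/def2-SVP moves the barrier, counted from the reactant at its lowest located minimum, by 0.4 kcal/mol, which counts as about the same, both in electronic energy in the gas phase.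

Where does the step lead? The path ends with a -18.4 kcal/mol reaction energy in electronic energy between the minima at the two ends of the path at ωB97M-V/def2-TZVP//B3LYP-D3(BJ)/def2-SVP in the gas phase. It also shows a -20.8 kcal/mol reaction energy in electronic energy between the minima at the two ends of the path at B3LYP-D3(BJ)/def2-SVP in the gas phase. The step also has a -18.5 kcal/mol reaction energy in electronic energy between the separate, relaxed molecules of the two sides at ωB97M-V/def2-TZVP//B3LYP-D3(BJ)/def2-SVP in the gas phase. The blind forecast of -13.0 kcal/mol for the reaction energy in electronic energy between the separate, relaxed molecules of the two sides at ωB97M-V/def2-TZVP//B3LYP-D3(BJ)/def2-SVP in the gas phase lies 5.5 kcal/mol over the calculated value.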